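What could the forecaster see? Structures, the bonds that change, the level and the medium. What could it not see? Any number of the calculation. It had no length, no charge and no energy. I start where it started, with the step as drawn: `FC(F)(F)[C:4](=[NH:2])[O:3][CH2:1]/[CH:8]=[CH:7]/Cl>>FC(F)(F)[C:4]([NH:2][C@H:7](Cl)[CH:8]=[CH2:1])=[O:3]`.

The step drawn here, read from left to right, is a [3,3]-sigmatropic rearrangement of an allylic imidate to an amide (the Overman type).

I read the left side atom by atom. N2 is double-bonded to C4. C4 also carries O3 and the trifluoromethyl group. O3 is joined to C1, and C1 is joined to C8. C8 is double-bonded to C7, and C7 carries the chlorine. Now the right side. N2-C7 forms. O3-C1 breaks. C4-O3 rises to a double bond. N2-C4 drops to a single bond. C1-C8 rises to a double bond. C8-C7 drops to a single bond. I follow the atoms round: N2, C4, O3, C1, C8, C7, and back to N2 through the new bond. That much is certain from the drawing alone.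

Now the forecaster's reasoning, step by step. The forecaster reasoned that the trifluoromethyl group on C4 would withdraw electrons strongly. It reasoned that this would weaken the nitrogen lone pair as a nucleophile toward C7. The forecaster reasoned that this should keep the barrier up. The chlorine on C7 should make that carbon slightly less willing to accept the nitrogen. The forecaster concluded that the forming bond should be long. It reasoned that the breaking bond should already be well extended. The forecaster guessed one length for each of these two bonds. It guessed one figure for the barrier. The forecaster argued that the change to an amide should be strongly downhill. That drive should pull the bond distances somewhat toward the reactant side. The forecaster expected a central transition state all the same.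

I add nothing to that. I turn to the calculation and take one question at a time.

The shape comes first. At the saddle point the reacting atoms form a ring of six atoms, in a chair.

Next, the bond that breaks. The calculation opens with O3-C1 measuring 1.45 Å at the reactant end of the path. Then comes O3-C1 measuring 2.02 Å at the transition state. The forecast of 2.05 Å for O3-C1 turned out 0.03 Å too long, which counts as a hit.

I move to the bond that forms. The path ends with N2-C7 measuring 1.43 Å at the product end of the path. I set beside it N2-C7 measuring 2.19 Å at the transition state. The forecast of 2.25 Å for N2-C7 turned out 0.06 Å too long, which counts as a hit.

Lengths are done, and I want bond orders now. The charges are IAO charges and the bond orders are of Wiberg's kind, in the IAO basis, at B3LYP-D3(BJ)/def2-SVP. The saddle point has N2-C7 with a bond order of 0.31 at the transition state and O3-C1 with a bond order of 0.34. How far has each bond come? N2-C7 has made 30% of its change in bond order, and O3-C1 has made 62% of its change in bond order. On average the two forming and breaking bonds stand at 46% of their change in bond order. The blind forecast that the transition state would be central holds: the saddle point is central. O3-C1 is further along than N2-C7 at the transition state. The path runs in one stage.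

What about the rest of the ring? Around C4 the saddle point has C4-O3 with a bond order of 1.41 at the transition state and N2-C4 with a bond order of 1.54. Around C8 it has C1-C8 with a bond order of 1.46 and C8-C7 with a bond order of 1.44.

Charges go in pairs, so I take each atom at both points. The oxygen pair is O3 with a charge of -0.32 e at the reactant end of the path and O3 with a charge of -0.43 e at the transition state. The nitrogen pair is N2 with a charge of -0.48 e at the reactant end of the path and N2 with a charge of -0.45 e at the transition state. For the allyl ends I note C1 with a charge of -0.05 e at the reactant end of the path and C1 with a charge of -0.11 e at the transition state. Then I note C7 with a charge of -0.12 e at the reactant end of the path and C7 with a charge of -0.03 e at the transition state.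

Only the energies remain, and I need their setting before I use them. The setting, unless another is named: electronic energy, ωB97M-V/def2-TZVP//B3LYP-D3(BJ)/def2-SVP, the gas phase, with a barrier measured from the reactant at its lowest located minimum. The whole step comes with a -16.0 kcal/mol reaction energy in electronic energy between the reactant and the product, each at its lowest located minimum at ωB97M-V/def2-TZVP//B3LYP-D3(BJ)/def2-SVP in the gas phase.

How high is the climb? It comes out as a barrier of 38.6 kcal/mol in electronic energy above the reactant at its lowest located minimum at ωB97M-V/def2-TZVP//B3LYP-D3(BJ)/def2-SVP in the gas phase. The blind forecast of 27.0 kcal/mol for the barrier in electronic energy above the reactant at its lowest located minimum at ωB97M-V/def2-TZVP//B3LYP-D3(BJ)/def2-SVP in the gas phase turned out 11.6 kcal/mol too low.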